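The one bond that has to be made in `CC(=O)OC[C:1]#[N+:2][CH-:6]/[CH:4]=[CH:5]/C>>CC(=O)OC[C:1]1=[N:2][CH:6]=[CH:4][C@@H:5]1C` is C1-C5, and no bond on the drawn path has to break. C1 carries the side chain with the ester group, C5 carries the methyl group, and N2 stands between C1 and C6 in the open chain. As drawn, C4-C5 drops to a single bond and C6-C4 rises to a double bond. The carbon-nitrogen triple bond of the reactant appears as a double bond in the product, and the formal charges of the reactant are absent there. The product as drawn holds a five-membered ring with one nitrogen atom. As drawn, from left to right, this step is a 1,5-electrocyclisation of a C-vinyl nitrile ylide. How high is the saddle point on the way to that ring? And how does its height depend on the kind of energy, on the method and on the medium?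

A height needs a convention. Unless something else is named, barriers are counted from the reactant at its lowest located minimum and given in electronic energy, in the gas phase, at ωB97M-V/def2-TZVP//B3LYP-D3(BJ)/def2-SVP. The climb to the saddle point comes to a barrier of 10.8 kcal/mol above the reactant at its lowest located minimum, in electronic energy at ωB97M-V/def2-TZVP//B3LYP-D3(BJ)/def2-SVP in the gas phase.

The kind of energy is the first thing to vary. Zero-point energy is the vibrational energy that a molecule keeps even in its lowest vibrational state. With this term included, the step has a barrier of 10.5 kcal/mol above the reactant at its lowest located minimum, in electronic energy with zero-point energy at ωB97M-V/def2-TZVP//B3LYP-D3(BJ)/def2-SVP in the gas phase. Enthalpy brings a barrier of 9.8 kcal/mol above the reactant at its lowest located minimum, in enthalpy at ωB97M-V/def2-TZVP//B3LYP-D3(BJ)/def2-SVP in the gas phase. Free energy in the harmonic treatment comes to a barrier of 11.9 kcal/mol above the reactant at its lowest located minimum, in free energy (harmonic, 1 atm) at ωB97M-V/def2-TZVP//B3LYP-D3(BJ)/def2-SVP in the gas phase. On the other standard state, the harmonic treatment has a barrier of 11.9 kcal/mol above the reactant at its lowest located minimum, in free energy (harmonic, 1 M) at ωB97M-V/def2-TZVP//B3LYP-D3(BJ)/def2-SVP in the gas phase. With the low modes treated after Grimme, the step has a barrier of 11.4 kcal/mol above the reactant at its lowest located minimum, in free energy (low modes after Grimme, 1 atm) at ωB97M-V/def2-TZVP//B3LYP-D3(BJ)/def2-SVP in the gas phase. The same treatment on the other standard state has a barrier of 11.4 kcal/mol above the reactant at its lowest located minimum, in free energy (low modes after Grimme, 1 M) at ωB97M-V/def2-TZVP//B3LYP-D3(BJ)/def2-SVP in the gas phase. The same comparison can be made at the method that supplied the structures. The barrier, counted from the reactant at its lowest located minimum, rises by 1.1 kcal/mol when free energy (harmonic, 1 atm) takes the place of electronic energy at B3LYP-D3(BJ)/def2-SVP in the gas phase.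

What happens when the structures stay and the method changes? Keeping the structures of the saddle point and of the minima on both sides as B3LYP-D3(BJ)/def2-SVP gave them, the barrier in electronic energy above the reactant at its lowest located minimum in the gas phase is 13.1 kcal/mol at B3LYP-D3(BJ)/def2-SVP, 13.0 kcal/mol at M06-2X/6-311+G(d,p), 13.8 kcal/mol at M06-2X/def2-TZVP, 12.0 kcal/mol at ωB97X-D/6-311+G(d,p) and 10.8 kcal/mol at ωB97M-V/def2-TZVP. Taken one pair at a time, going from B3LYP-D3(BJ)/def2-SVP to M06-2X/6-311+G(d,p)//B3LYP-D3(BJ)/def2-SVP, in electronic energy in the gas phase, moves the barrier, counted from the reactant at its lowest located minimum, by 0.1 kcal/mol: the two values count as about the same. For the second pair, going from B3LYP-D3(BJ)/def2-SVP to M06-2X/def2-TZVP//B3LYP-D3(BJ)/def2-SVP, in electronic energy in the gas phase, moves the barrier, counted from the reactant at its lowest located minimum, by 0.7 kcal/mol: the two values count as about the same. For the third pair, going from B3LYP-D3(BJ)/def2-SVP to ωB97X-D/6-311+G(d,p)//B3LYP-D3(BJ)/def2-SVP, in electronic energy in the gas phase, lowers the barrier, counted from the reactant at its lowest located minimum, by 1.1 kcal/mol.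

Four continuum media come last. The barrier, counted from the reactant at its lowest located minimum, moves by 0.4 kcal/mol on the way from the gas phase into a conductor-like polarizable continuum model of acetonitrile, at B3LYP-D3(BJ)/def2-SVP, in electronic energy: the two values count as about the same. Next, the barrier, counted from the reactant at its lowest located minimum, moves by 0.0 kcal/mol on the way from the gas phase into the SMD (solvation model based on density) continuum model of acetonitrile, at B3LYP-D3(BJ)/def2-SVP, in electronic energy: the two values count as about the same. Then, the barrier, counted from the reactant at its lowest located minimum, moves by 0.2 kcal/mol on the way from the gas phase into a conductor-like polarizable continuum model of toluene, at B3LYP-D3(BJ)/def2-SVP, in electronic energy: the two values count as about the same. Finally, the barrier, counted from the reactant at its lowest located minimum, moves by 0.5 kcal/mol on the way from the gas phase into the SMD (solvation model based on density) continuum model of toluene, at B3LYP-D3(BJ)/def2-SVP, in electronic energy: the two values count as about the same.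

The path ends at the ring `CC(=O)OCC1=NC=C[C@@H]1C`. The step has a reaction energy of -44.5 kcal/mol between the minima at the two ends of the path, in electronic energy at ωB97M-V/def2-TZVP//B3LYP-D3(BJ)/def2-SVP in the gas phase. The same step shows a reaction energy of -35.7 kcal/mol between the minima at the two ends of the path, in electronic energy at B3LYP-D3(BJ)/def2-SVP in the gas phase.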